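Every bond survives this step, and the start and the end share one drawing: `c1(cc(F)c(c(c1)F)Oc1cc(C(F)(F)F)c(Cl)cc1)COc1[cH:3][c:8]([N:5]2[CH2:7][CH2:6][CH:9]([O:1]C)[CH2:4][CH2:2]2)n(C)c(=O)n1`. The moving part is the six-membered ring C4-C2-N5-C7-C6-C9, whose nitrogen N5 is bonded to C8 of the pyrimidinone, while C9 carries O1 of the methoxy group. What happens here is a piperidine ring leaving its chair. The benzyl ether and the diaryl ether beyond it hang from the far side of the pyrimidinone, and C8 stands between C3 and the ring nitrogen bearing a methyl group. The energies and structures rest on a neural network potential, OrbMol v2. O1 on C9 is axial in the starting chair.

The forecaster began at N5, reasoning that its lone pair was delocalised into the electron-poor pyrimidinone, which would flatten that nitrogen, although the methyl group on the neighbouring ring nitrogen forced some twist about the N5-C8 bond. A flatter nitrogen carrying no hydrogen was taken to lower the torsional cost of distorting the ring, which placed the barrier somewhat beneath that of a plain cyclohexane. The axial oxygen was judged to suffer mild crowding against axial hydrogens, although oxygen is small and the methoxy methyl could turn outward. Part of that strain was thought to ease on leaving the chair, which lifted the start a little and trimmed both the barrier and the end energy. The twist-boat still appeared to lie clearly above the chair through eclipsing, softened by the flattening at N5. The aryl conjugation was judged largely to persist, with the methyl and the hydrogen at C3 shifting only a little, and the distant benzyl ether and diaryl ether portion was cast as a spectator. On these grounds the forecaster committed to a barrier somewhat under the cyclohexane value and an end point clearly above the start.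

The calculation follows the six ring atoms from the starting form onward. The two minima are a chair and a twist-boat. In the chair the total pucker of the ring is 0.56 Å, at the top of the barrier 0.57 Å, in the twist-boat 0.77 Å. The tilt about N5-C8, counted from flat, is about 45° at the top of the barrier. Barriers start from the starting form, as gas-phase electronic energy. The passage from the chair to the twist-boat carries a barrier of 10.7 kcal/mol. The barrier belongs to one starting conformer. The second minimum sits 6.1 kcal/mol above the first, and the twist-boat sits behind 4.6 kcal/mol for the reverse step. The potential imitates ωB97M-V/def2-TZVPD. A chair with an axial group need not be the lower of the ring's two chairs. The step ends before the opposite chair, which was not computed.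

The forecast's two figures now stand beside the calculated ones, taken in turn. The guess for the barrier, 9.5 kcal/mol, was 1.2 kcal/mol too low. For end minus start the guess stood at 4.5 kcal/mol, 1.6 kcal/mol too low.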